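The difluoromethyl member: `C[C:1](=[O:8])[N:6](C)[Si:7](C)(C)C(F)F>>C/[C:1]([O:8][Si:7](C)(C)C(F)F)=[N:6]\C`

The 3-furyl member: `C[C:1](=[O:8])[N:6](C)[Si:7](C)(C)c1ccoc1>>C/[C:1]([O:8][Si:7](C)(C)c1ccoc1)=[N:6]\C`

The two reactions drawn here belong to one class: read from left to right, each is a 1,3-shift of a silyl group from nitrogen to oxygen.

Single change: the group on Si7. The difluoromethyl member has a difluoromethyl group there, a carbon bearing two fluorines and a hydrogen. The 3-furyl member has a 3-furyl group there, attached through a ring carbon. That ring has five atoms, one of them oxygen. The rest of the drawing is shared.

Each reactant is an acetamide: C1 carries a methyl group, a double bond to O8 and a single bond to N6, and N6 carries a methyl group and the silyl group. Besides N6 and the varied group, Si7 holds two methyl groups.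

Same bond changes in both reactions: Si7-O8 forms and Si7-N6 breaks, N6-C1 rises to a double bond, and C1-O8 drops to a single bond.

Position, for my own reference: the varied group sits directly on Si7, the atom that gains O8 and loses N6, and its own bond to Si7 stays intact from left to right.

Each product is a silyl imidate: C1 and N6 keep their methyl groups, and O8 now carries the silyl group, varied group still on it.

The kind of energy and the level stay the same throughout: electronic energy, at B3LYP-D3(BJ)/def2-SVP; both members' barriers are counted from the reactant at its lowest located minimum; gaps of 1.0 kcal/mol or less are left uncalled; the geometries come from the gas phase for both media.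

The difluoromethyl member's barrier stands at 13.9 kcal/mol and the 3-furyl member's at 18.3 kcal/mol in the gas phase: the difluoromethyl member has the lower barrier, by 4.4 kcal/mol.

In a conductor-like polarizable continuum model of toluene one finds a barrier of 14.0 kcal/mol for the difluoromethyl member and of 18.2 kcal/mol for the 3-furyl member; the difluoromethyl member's is the lower by 4.2 kcal/mol.

The barriers move by +0.1 kcal/mol for the difluoromethyl member and by -0.1 kcal/mol for the 3-furyl member between the gas phase and the conductor-like model of toluene: the gap (the 3-furyl member's barrier less the difluoromethyl member's) goes from +4.4 kcal/mol to +4.2 kcal/mol and so moves by 0.2 kcal/mol.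

Over 244 counted pairs, made of 171 reactions of this class, the sizes of the moves have these medians: 0.4 kcal/mol for a barrier, 0.1 kcal/mol for a gap; for eight of ten gaps the move is 0.3 kcal/mol or less; where the gap is called in the gas phase, in 162 pairs, the order holds in the conductor-like model of toluene in 155, turns in none and is too close to call in 7; this pair is one of those counted.

Turning to a further pair of the class, the gap in the gas phase carries over to the conductor-like model of toluene as it is, within 0.3 kcal/mol in eight cases of ten; a barrier by itself moves by 0.4 kcal/mol in the median, at least twice as far as a gap (0.1 kcal/mol); the 0.3 kcal/mol comes from the spread of the gaps' moves and says nothing of the error of the continuum model.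

With 0.2 kcal/mol, the move of this pair's gap lies within the allowance of 0.3 kcal/mol; the pair's order holds: the difluoromethyl member has the lower barrier in the gas phase and in the conductor-like model of toluene.

How often such an estimate holds was counted on some computed cases of the class; for further cases it may hold less often.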